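A: Begin with the ring in which the bonds change, in the step `FC(F)(F)[C@H:5]([CH:7]=[CH2:9])[CH2:3][C:4](F)=[CH2:1]>>FC(F)(F)/[CH:5]=[CH:7]\[CH2:9][CH2:1][C:4](F)=[CH2:3]`: at the saddle point the reacting atoms C1, C3, C4, C5, C7 and C9 form a ring of six, a boat.

B: Read it from the structures. What has to happen among those atoms?

A: The reactant carries the trifluoromethyl group on C5, and C5 is joined to C3 and to C7. C4 bears the fluorine. C9-C1 forms and C5-C3 breaks. C7-C5 rises to a double bond and C3-C4 rises to a double bond. C9-C7 drops to a single bond and C4-C1 drops to a single bond.

A: The step drawn here, read from left to right, is a Cope rearrangement.

B: Where was the geometry found?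

A: The saddle point and the minima on both sides were optimised at B3LYP-D3(BJ)/def2-SVP in the gas phase. The other two levels, M06-2X/6-311+G(d,p) and M06-2X/6-31G(d), are single points on those geometries.

B: Two questions, then. What does going from the geometry's own level to each of the others do to the barrier? And how high is the barrier at each level?

A: For everything that comes now, unless the sentence names something else, read every energy as electronic energy at B3LYP-D3(BJ)/def2-SVP in the gas phase and every barrier as measured from the reactant at its lowest located minimum.

B: Take the shifts first. What does M06-2X/6-311+G(d,p) do?

A: With B3LYP-D3(BJ)/def2-SVP as the reference, M06-2X/6-311+G(d,p)//B3LYP-D3(BJ)/def2-SVP gives a barrier, counted from the reactant at its lowest located minimum, that is 4.2 kcal/mol higher, in electronic energy in the gas phase.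

B: And M06-2X/6-31G(d), with the other basis set?

A: With B3LYP-D3(BJ)/def2-SVP as the reference, M06-2X/6-31G(d)//B3LYP-D3(BJ)/def2-SVP gives a barrier, counted from the reactant at its lowest located minimum, that is 4.6 kcal/mol higher, in electronic energy in the gas phase.

B: Now the barriers themselves, in the same order, starting from the level of the geometry.

A: The step has a barrier that comes to 39.2 kcal/mol above the reactant at its lowest located minimum, in electronic energy at B3LYP-D3(BJ)/def2-SVP in the gas phase.

B: And on the first single point?

A: This saddle point carries a barrier that comes to 43.4 kcal/mol above the reactant at its lowest located minimum, in electronic energy at M06-2X/6-311+G(d,p)//B3LYP-D3(BJ)/def2-SVP in the gas phase.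

B: The second?

A: Here the calculation shows a barrier that comes to 43.8 kcal/mol above the reactant at its lowest located minimum, in electronic energy at M06-2X/6-31G(d)//B3LYP-D3(BJ)/def2-SVP in the gas phase.

B: One thing remains open: how do the two ends of the step stand to each other at each level?

A: At the level of the geometry, the step comes with a 2.1 kcal/mol reaction energy between the reactant and the product, each at its lowest located minimum, in electronic energy at B3LYP-D3(BJ)/def2-SVP in the gas phase. The same two ends carry a 2.8 kcal/mol reaction energy between the reactant and the product, each at its lowest located minimum, in electronic energy at M06-2X/6-311+G(d,p)//B3LYP-D3(BJ)/def2-SVP in the gas phase. The last single point leaves the step with a 2.6 kcal/mol reaction energy between the reactant and the product, each at its lowest located minimum, in electronic energy at M06-2X/6-31G(d)//B3LYP-D3(BJ)/def2-SVP in the gas phase.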